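Notes to self on `C[C:3](=[CH2:4])[NH2:8].N[CH:7]=[O:5]>>[NH2+]=[C-:7][OH:5].C[C:3]([CH3:4])=[NH:8]`. Start with what the drawing shows. In `C[C:3](=[CH2:4])[NH2:8]`, C3 carries a methyl group, the methylene end C4 and the amino nitrogen N8, which holds H8. In `N[CH:7]=[O:5]`, C7 carries an amino group, the oxygen O5 and the hydrogen H7. So each molecule has one hydrogen to hand over and one atom that can take one up.

Bookkeeping of the step: two hydrogens swap owners. C7-H7 breaks and C4-H7 forms. N8-H8 breaks and O5-H8 forms. Inside the first molecule, C3-C4 drops to a single bond and C3-N8 rises to a double bond, which gives `C[C:3]([CH3:4])=[NH:8]`. Inside the second molecule, C7-O5 drops to a single bond and the bond from C7 to its nitrogen rises to a double bond, so the other product is `[NH2+]=[C-:7][OH:5]`, drawn with a formal negative charge on C7 and a formal positive charge on its nitrogen. At the saddle point the reacting atoms form a ring of seven atoms: C3, C4, H7, C7, O5, H8, N8.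

Questions to carry along. How high is the barrier at the level where the geometries were optimised? How much does the number move when other levels are put on those geometries? What does the dispersion term do to it?

Convention before any number: what follows is electronic energy at B3LYP-D3(BJ)/def2-SVP in the gas phase wherever nothing else is named, with each barrier counted from the separated molecules. For the step itself the calculation gives a barrier of 46.6 kcal/mol in electronic energy above the separated molecules at B3LYP-D3(BJ)/def2-SVP in the gas phase. The energy change across the step comes out as a reaction energy of 36.3 kcal/mol in electronic energy between the separate, relaxed molecules of the two sides at B3LYP-D3(BJ)/def2-SVP in the gas phase.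

Now the same functional with the dispersion correction switched off. The calculation gives a barrier of 51.4 kcal/mol in electronic energy above the separated molecules at B3LYP/def2-SVP//B3LYP-D3(BJ)/def2-SVP in the gas phase. Put as a shift, at B3LYP-D3(BJ)/def2-SVP, in electronic energy, the D3(BJ) dispersion term lowers the barrier, counted from the separated molecules, by 4.8 kcal/mol. The product side here comes with a reaction energy of 36.1 kcal/mol in electronic energy between the separate, relaxed molecules of the two sides at B3LYP/def2-SVP//B3LYP-D3(BJ)/def2-SVP in the gas phase.

Next functional, with the triple-zeta basis. The calculation gives a barrier of 52.6 kcal/mol in electronic energy above the separated molecules at M06-2X/def2-TZVP//B3LYP-D3(BJ)/def2-SVP in the gas phase, and going from B3LYP-D3(BJ)/def2-SVP to M06-2X/def2-TZVP//B3LYP-D3(BJ)/def2-SVP, in electronic energy in the gas phase, raises the barrier, counted from the separated molecules, by 5.9 kcal/mol. For the two sides it finds a reaction energy of 33.1 kcal/mol in electronic energy between the separate, relaxed molecules of the two sides at M06-2X/def2-TZVP//B3LYP-D3(BJ)/def2-SVP in the gas phase.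

Remaining functional, same basis set as the previous one. The calculation gives a barrier of 52.2 kcal/mol in electronic energy above the separated molecules at ωB97M-V/def2-TZVP//B3LYP-D3(BJ)/def2-SVP in the gas phase, beside a reaction energy of 31.6 kcal/mol in electronic energy between the separate, relaxed molecules of the two sides at ωB97M-V/def2-TZVP//B3LYP-D3(BJ)/def2-SVP in the gas phase. Against the geometry's own level, going from B3LYP-D3(BJ)/def2-SVP to ωB97M-V/def2-TZVP//B3LYP-D3(BJ)/def2-SVP, in electronic energy in the gas phase, raises the barrier, counted from the separated molecules, by 5.6 kcal/mol.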